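Take the reaction as drawn and read off what hangs on the reacting atoms: a carbonyl carbon with a methyl group and a chain, and a boron joined to a nitrogen, each with its hydrogens: `[BH3-:5][NH3+:6].COC(=O)CC[C:4](C)=[O:1]>>[BH2:5][NH2:6].COC(=O)CC[C@H:4](C)[OH:1]`. The step drawn here, read from left to right, is a transfer of two hydrogens from an amine borane to a carbonyl group.

What do you have at the carbonyl carbon? C4 bears a methyl group and a chain of two methylene groups, and that chain ends in a methyl ester. O1 is the carbonyl oxygen, double-bonded to C4, and it carries nothing else. The ester group is separated from C4 by those two methylene carbons, and as drawn it comes through the step unchanged.

And the other molecule? In `[BH3-:5][NH3+:6]`, B5 and N6 are joined by a single bond. B5 carries three hydrogens and a formal negative charge; N6 carries three hydrogens and a formal positive charge. Two of these six hydrogens are the ones that move: H5 on B5 and H6 on N6.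

Which bonds change? Two bonds form: H5-C4 and H6-O1. Two bonds break: B5-H5 and H6-N6. H5 leaves boron for the carbonyl carbon, and H6 leaves nitrogen for the carbonyl oxygen, all in the same step. The C4-O1 bond drops to a single bond. Every one of these bonds lies among six atoms, C4, O1, B5, N6, H5 and H6, while the methyl group and the chain keep all their bonds.

What stands on the right? In `COC(=O)CC[C@H:4](C)[OH:1]`, C4 bears four different groups: the former H5, the hydroxyl group made of O1 and the former H6, the methyl group, and the chain with its ester. It is drawn with one definite configuration. B5 and N6 remain joined in `BN`, each with two hydrogens, and neither is drawn with a charge. The line between them is single on both sides of the drawing, so the structures alone tell you nothing else about that bond.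

So here is the question for the path between those two ends: at the saddle point, how far have these four bonds come?

Energies are electronic, at B3LYP-D3(BJ)/def2-SVP in the gas phase, counted from the complex of the two partners; how far a bond has come means the share made of its change in Wiberg bond order between the path's two ends. 15.2 kcal/mol is the barrier, -10.0 kcal/mol the reaction energy. The saddle point in numbers: H6-O1 1.34 Å (bond order 0.32), H5-C4 1.35 Å (bond order 0.45), H6-N6 1.17 Å (bond order 0.57) and B5-H5 1.39 Å (bond order 0.48). On the mean the four forming and breaking bonds have come 42% of their way at the saddle point; the 97 steps of its class computed alike show a median of 38%, eight of ten between 35% and 41%: this step lies at the upper edge of that span, within a point of its end. Of these steps the half with a reaction energy of -15.3 kcal/mol or under has its saddle points at a median of 38%, the other half at 39%: within a point of each other: in this class the two halves do not part; this step is of the less downhill half. Three classes computed alike, in the order of their median reaction energies, each with that median and with the median of how far the bonds have come at its saddle points: 233 steps of the kind a 1,3-dipolar cycloaddition of a diazo compound to an alkyne: -44.0 kcal/mol, 27%; this step's own class, 97 steps: -15.3 kcal/mol, 38%; 210 steps of the kind an electrocyclic ring opening of a cyclobutene: -9.5 kcal/mol, 45%. Within 3 points of the median of this step's class: there lie eight of ten or more of its steps, and so much a next step of the class has to allow for.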